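`C/[CH:7]=[CH:5]\[C:1](N)=[C:3](\C)O`

Which bonds between C1, C3, C5 and C7 have to be made and broken in `C/[CH:7]=[CH:5]\[C:1](N)=[C:3](\C)O>>C[C@H:7]1[CH:5]=[C:1](N)[C@:3]1(C)O`, and how does the barrier of this step stand between two calculations on one set of geometries? The bonds that change in this step: a carbon-carbon bond forms, a carbon-carbon single bond becomes a double bond and two carbon-carbon double bonds become single bonds; the members of its class, steps that start from one molecule, drawn from a public data set and recomputed here, share this pattern. Membership goes by the changing bonds and by which of them share an atom, not by what else the molecule bears; the largest member has 10 non-hydrogen atoms. The reactant is an open-chain diene, a chain of four carbons in the order C7, C5, C1, C3, with double bonds between C5 and C7 and between C1 and C3 and a single bond between C1 and C5. C7 bears a methyl group and a hydrogen, and C5 bears a hydrogen. C1 bears an amino group, and C3, at the far end of the chain, bears a methyl group and a hydroxyl group. The double bond between C5 and C7 is drawn cis, with the C7 methyl group on the side of C1. On the other double bond, the C3 hydroxyl group stands on the side of C5. C3-C7 forms between the two chain ends. C3-C1 drops to a single bond, C5-C7 drops to a single bond, and C1-C5 rises to a double bond. No bond breaks. The product is a cyclobutene, a four-membered carbon ring closed by C3-C7, with its one double bond between C1 and C5; C3 and C7 are now saturated ring carbons, drawn as stereocentres, C3 bearing methyl and hydroxyl and C7 bearing methyl and hydrogen. Both barriers are electronic energies in the gas phase, counted from the minimum at the reactant end of the path, on geometries from B3LYP-D3(BJ)/def2-SVP. This step's barrier reads 49.3 kcal/mol at B3LYP/def2-SVP and 48.6 kcal/mol at B3LYP-D3(BJ)/def2-SVP, a move by -0.7 kcal/mol. For that change the class's median is -0.5 kcal/mol over 388 steps computed alike; eight of ten lie between -1.2 kcal/mol and +0.1 kcal/mol; this step lies inside that span. A small median move, -0.5 kcal/mol: the allowance is what to mind; for a next step computed alike expect the barrier at B3LYP-D3(BJ)/def2-SVP within 0.7 kcal/mol of its barrier at B3LYP/def2-SVP plus the class's median: in the class itself that held for eight of ten or more of the steps. Taken as it is, this step's barrier at B3LYP/def2-SVP misses the one at B3LYP-D3(BJ)/def2-SVP by 0.7 kcal/mol; adding the median gives 48.8 kcal/mol and leaves 0.2 kcal/mol: within the allowance. This step belongs to the 388 steps counted.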